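`O=[C:1]=[CH:5]F.CCC[CH:2]=[O:7]>>CCC[C@@H:2]1[C@H:5](F)[C:1](=O)[O:7]1`

`O=[C:1]=[CH:5]Cl.CCC[CH:2]=[O:7]>>CCC[C@@H:2]1[C@H:5](Cl)[C:1](=O)[O:7]1`

The two reactions shown share their class: either one, taken from left to right as drawn, is a [2+2] cycloaddition of a ketene with a carbonyl compound to a beta-lactone.

One atom tells the two structures apart: the fluoro member has fluorine on C5, and the chloro member has chlorine there. The left-hand side of each reaction holds two molecules: a ketene, in which C5 is double-bonded to C1, and butanal, in which C2 is double-bonded to O7. The right-hand side of each holds one molecule, a beta-lactone built on a four-membered ring. For both members the product has two new bonds: C5-C2 forms, and C1-O7 forms. Gone are the two double bonds: C5-C1 drops to a single bond, and C2-O7 drops to a single bond. The halogen sits on C5 on both sides, an atom whose bonds change: on the left-hand side at the end carbon of the ketene, on the right-hand side at a ring carbon.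

Both reaction energies are defined alike: the difference between the separate, relaxed molecules of the two sides, with the left-hand side subtracted; reactants and products keep the structures optimised at B3LYP-D3(BJ)/def2-SVP, where their harmonic frequencies are computed as well; only the kind of energy changes; level and medium stay B3LYP-D3(BJ)/def2-SVP and the gas phase; lower means further towards the negative; at 1.0 kcal/mol or less apart, two reaction energies are too close to call; each free energy is that of ideal gases at 1 atm and 298.15 K; where two molecules become one, the free motion of two is traded for vibration in one, and the entropy so lost puts the reaction energy in free energy above the electronic one.

The reaction energies in electronic energy are -44.5 kcal/mol (the fluoro member) and -37.7 kcal/mol (the chloro member); the difference comes to 6.8 kcal/mol, and the lower value belongs to the fluoro member.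

In free energy the reaction energy of the fluoro member is -26.4 kcal/mol and that of the chloro member -19.4 kcal/mol, so that the fluoro member lies 7.0 kcal/mol lower.

On paper, the chloro member's reaction forwards and the fluoro member's backwards add up to an exchange, whose energy is the chloro member's reaction energy less the fluoro member's.

The fluoro member's reaction energy shifts by +18.1 kcal/mol between electronic energy and free energy; the chloro member's shifts by +18.3 kcal/mol; the difference between the two changes by 0.2 kcal/mol, from +6.8 kcal/mol to +7.0 kcal/mol.

From 357 reactions of this class 461 pairs were formed and counted: a pair's difference changes by a median of 0.3 kcal/mol, against 18.1 kcal/mol for a reaction energy alone, both as sizes; in eight pairs out of ten the change is 0.7 kcal/mol or less; 393 pairs can be ranked in electronic energy, and in free energy the ranking is unchanged in 378, reversed in none and lost, as too close, in 15; this pair was itself counted.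

If a further pair from the class is to be judged, no correction is applied: the difference in electronic energy is taken over in free energy, and eight times out of ten that misses by 0.7 kcal/mol or less; of the 393 ranked pairs the ranking survives in 378; the 0.3 kcal/mol of a difference compares with 18.1 kcal/mol for a reaction energy on its own: at least double; whether the harmonic treatment is right in itself, these counts do not say.

Held against that rule, this pair's difference changes by 0.2 kcal/mol, within the rule's 0.7 kcal/mol; the fluoro member stays the lower member, in electronic energy and in free energy.

How often such an estimate holds was counted on some computed cases of the class; for further cases it may hold less often.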